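I start with what the forecaster could see. It had the two drawn structures, the list of bonds that change, the method and the medium. It had no energy, no length, no bond order from the calculation.

I read the structures myself. The reactant is `[n:5]1[n:8][cH:2][n:9]([CH3:4])[cH:3]1`, a five-membered ring holding three nitrogen atoms, with the methyl carbon C4 on N9. The product is `[N:5]1=[N:8][C@H:2]([CH3:4])[N:9]=[CH:3]1`. There C4 is attached to C2, the ring neighbour of N9. So C4-N9 breaks and C4-C2 forms. C2 keeps its hydrogen and ends with four single bonds. The whole reaction is `[n:5]1[n:8][cH:2][n:9]([CH3:4])[cH:3]1>>[N:5]1=[N:8][C@H:2]([CH3:4])[N:9]=[CH:3]1`. The methyl group moves by one ring position, nothing leaves, nothing arrives.

Now the forecast. The forecaster pictured C4 bridging N9 and C2 at the top of the path. It reasoned that a methyl carbon brings no lone pair and no pi system to such a bridge, so the forecaster thought the migration would be costly in itself. It also expected the ring to give up its cyclic delocalisation once C2 takes four substituents, and it reasoned that this would add to the climb. The barrier should therefore come out very high, in the forecaster's view. The forecaster judged the step to be strongly endothermic, and it inferred that the transition state would be late. The forecaster argued that a methyl group bridging two adjacent ring atoms would stand at stretched distances from both. With a late geometry, the forming contact was expected to be the shorter of the two and the breaking one the longer.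

I commit to that and go to the geometry. I take the new bond and ask for its length at the saddle point. The optimised structure has C4-C2 measuring 1.95 Å at the transition state. The forecast of 1.95 Å for C4-C2 was exactly right, which counts as a hit. I move to the old bond. In the calculation it starts as C4-N9 measuring 1.45 Å at the reactant end of the path, and at the top I find C4-N9 measuring 1.95 Å at the transition state. For this second distance, the forecast of 2.05 Å for C4-N9 was 0.10 Å too long, which counts as a hit.

Next question: how far have the two bonds come? I need a convention here: the bond orders are of Wiberg's kind, in the IAO basis and the charges are IAO charges, at B3LYP-D3(BJ)/def2-SVP. The saddle point shows a bond order of 0.44 for C4-C2 at the transition state and a bond order of 0.44 for C4-N9. Counted as progress, C4-C2 has covered 45% of the way to its product bond order, and C4-N9 has covered 57% of the way to its product bond order. On average the two forming and breaking bonds stand at 51% of their change in bond order. On the position along the path, the blind forecast that the transition state would be late does not hold: the transition state is central.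

Only the height is left. One convention again: barriers are counted from the minimum at the reactant end of the path; unless something else is named they are given in electronic energy, in the gas phase, at ωB97M-V/def2-TZVP//B3LYP-D3(BJ)/def2-SVP. The computed climb is a barrier in electronic energy above the minimum at the reactant end of the path at ωB97M-V/def2-TZVP//B3LYP-D3(BJ)/def2-SVP in the gas phase that comes to 64.7 kcal/mol. As to that height, the blind forecast of 68.0 kcal/mol for the barrier in electronic energy above the minimum at the reactant end of the path at ωB97M-V/def2-TZVP//B3LYP-D3(BJ)/def2-SVP in the gas phase was 3.3 kcal/mol too high.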